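I start from the frontier orbitals of the two molecules in this step: `COC[C:9]#[N+:5][S-:8].FC(F)(F)[N:1]=[CH2:7]>>COC[C:9]1=[N:5][S:8][N:1](C(F)(F)F)[CH2:7]1`. Partner A is `COC[C:9]#[N+:5][S-:8]`, which bears N5, S8 and C9, and partner B is `[CH2:7]=[N:1]C(F)(F)F`, which bears N1 and C7. Partner A has the HOMO of partner A at -5.9 eV at B3LYP-D3(BJ)/def2-SVP and the LUMO of partner A at -0.8 eV at B3LYP-D3(BJ)/def2-SVP. Partner B has the HOMO of partner B at -8.4 eV at B3LYP-D3(BJ)/def2-SVP and the LUMO of partner B at -1.7 eV at B3LYP-D3(BJ)/def2-SVP. Two pairings are open, so I compare them. The gap from the HOMO of partner A to the LUMO of partner B at B3LYP-D3(BJ)/def2-SVP, 4.2 eV, is smaller than the gap from the HOMO of partner B to the LUMO of partner A at B3LYP-D3(BJ)/def2-SVP, 7.6 eV. I keep that and turn to the drawing.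

The step drawn here, read from left to right, is a 1,3-dipolar cycloaddition of a nitrile sulfide to an imine. This way round is one of two ways in which these two partners could add; calculation alone does not settle which way such partners take in an experiment.

Now the atoms, one by one. C9-C7 forms. S8-N1 forms. C7-N1 drops to a single bond. C9-N5 is drawn triple on the left and double on the right. C9 carries the methoxymethyl group. N1 carries the trifluoromethyl group. C7 is a methylene end. The drawn product has a five-membered ring.

My questions are set. How far has each new bond come at the saddle point? Which way has charge moved by then? What does each partner pay to take its shape? How high is the barrier?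

I take the geometry now. The saddle point shows C9-C7 at 2.06 Å and S8-N1 at 2.68 Å at the transition state. The product end of the path has C9-C7 measuring 1.53 Å at the product end of the path and S8-N1 measuring 1.77 Å. I want a measure of progress too, so I go to bond orders. By bond order is meant the Wiberg bond order in the IAO basis, by charge the IAO charge, at B3LYP-D3(BJ)/def2-SVP. The transition state has C9-C7 with a bond order of 0.38 at the transition state and S8-N1 with a bond order of 0.24. C9-C7 has covered 39% of the way to its product bond order, and S8-N1 has covered 23% of the way to its product bond order. C9-C7 is further along than S8-N1 at the transition state. On average the two forming bonds stand at 31% of their change in bond order at the transition state, and the saddle point is early. The path has a single stage.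

Now the charge. Partner A has given up 0.20 e of charge at the transition state, and partner B has taken up 0.20 e of charge at the transition state. At S8 I set S8 with a charge of -0.11 e at the reactant end of the path beside S8 with a charge of 0.18 e at the transition state.

The energy comes next. The level is ωB97M-V/def2-TZVP//B3LYP-D3(BJ)/def2-SVP in the gas phase, the energies are given in electronic energy and a barrier is counted from the complex of the two partners, unless something else is named. The step has to clear a barrier of 19.9 kcal/mol above the complex of the two partners, in electronic energy at ωB97M-V/def2-TZVP//B3LYP-D3(BJ)/def2-SVP in the gas phase.

Now the price of shape. The electronic distortion energy of partner A at B3LYP-D3(BJ)/def2-SVP in the gas phase, 15.2 kcal/mol, is larger than that of partner B, 8.3 kcal/mol. Beside that stands an electronic interaction energy of -18.6 kcal/mol between the two distorted partners at the transition state at B3LYP-D3(BJ)/def2-SVP in the gas phase.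

One question remains: where does the step end? It ends with a reaction energy of -30.2 kcal/mol between the minima at the two ends of the path, in electronic energy at ωB97M-V/def2-TZVP//B3LYP-D3(BJ)/def2-SVP in the gas phase.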